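A forecaster working from the drawing alone has the two structures, the bonds that change, the level and the medium; it has no energy and no distance. The drawing is this: `Clc1ccc([N:5]=[N+:7]=[N-:3])cc1.CS(=O)(=O)[C:2](C)=[CH2:4]>>CS(=O)(=O)[C@:2]1(C)[N:3]=[N:7][N:5](c2ccc(Cl)cc2)[CH2:4]1`. The step drawn here, read from left to right, is a 1,3-dipolar cycloaddition of an azide to an alkene. Partner A is `[N-:3]=[N+:7]=[N:5]c1ccc(Cl)cc1`, which bears N3, N5 and N7, and partner B is `[CH2:4]=[C:2](C)S(C)(=O)=O`, which bears C2 and C4.

What can be read off directly? N3 is the terminal nitrogen of the azide, N5 carries the para-chlorophenyl ring, and N7 stands between them. C4 is a methylene end, while C2 carries a methyl group and a methylsulfonyl group. Two bonds form, N5-C4 and N3-C2, and the product holds a ring of five atoms: N3, N7, N5, C4 and C2. What the drawing leaves open is the height of the climb, the length of the new bonds at the saddle point, and the position of that point along the path.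

The forecaster reasoned that the sulfonyl group would leave C4 as the electron-poor end of the double bond, and it mistakenly thought that N3 would pair more naturally with C4 than with C2; the natural partner of C4 is in fact N5, the nucleophilic end of the azide. The forecaster expected the climb to be raised by what it therefore mistook for a poor electronic match and by the approach of N3 to a fully substituted carbon. It also expected an uneven saddle point: the bond to the methylene carbon should form further, and the bond to the fully substituted carbon should trail it. The forecaster reasoned that both bonds would still be long of their final single-bond lengths, and it thought that the azide would have begun to bend and the alkene to pyramidalize. The forecaster concluded that the transition state would be central.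

What has to be settled first is the shape of the path. The path runs in one stage, and the saddle point carries a single imaginary frequency of 401i cm-1.

Where do the two new bonds stand at that point? The optimised structure has an N5-C4 distance of 2.11 Å at the transition state. The forecast of 2.15 Å for N5-C4 is 0.04 Å longer than the calculated value and counts as a hit. The other forming bond shows an N3-C2 distance of 2.18 Å. The forecast of 2.40 Å for N3-C2 is 0.22 Å longer than the calculated value. How do the two share the motion across the saddle? N5-C4 makes up 47% of the stretching of the two forming bonds in the imaginary mode, and N3-C2 makes up 53% of the stretching of the two forming bonds in the imaginary mode.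

What does reaching this point cost? Energies here keep to one convention: unless something else is named, barriers are counted from the complex of the two partners and given in electronic energy, in the gas phase, at ωB97M-V/def2-TZVP//B3LYP-D3(BJ)/def2-SVP. A first doubt concerns the surroundings, so how much does the medium move the climb? At B3LYP-D3(BJ)/def2-SVP, in electronic energy, a conductor-like polarizable continuum model of acetonitrile in place of the gas phase raises the barrier, counted from the separated molecules, by 3.2 kcal/mol; at B3LYP-D3(BJ)/def2-SVP, in electronic energy, the SMD (solvation model based on density) continuum model of acetonitrile in place of the gas phase raises the barrier, counted from the separated molecules, by 1.5 kcal/mol. At B3LYP-D3(BJ)/def2-SVP, in electronic energy, a conductor-like polarizable continuum model of toluene in place of the gas phase raises the barrier, counted from the separated molecules, by 1.7 kcal/mol; at B3LYP-D3(BJ)/def2-SVP, in electronic energy, the SMD (solvation model based on density) continuum model of toluene in place of the gas phase moves the barrier, counted from the separated molecules, by 0.2 kcal/mol: the two values count as about the same. A second doubt concerns the method itself. On the geometries optimised at B3LYP-D3(BJ)/def2-SVP, the saddle point's and those of the minima on both sides, the barrier in electronic energy above the complex of the two partners in the gas phase comes to 19.3 kcal/mol at B3LYP-D3(BJ)/def2-SVP, 18.0 kcal/mol at B3LYP-D3(BJ)/6-31G(d), 21.1 kcal/mol at M06-2X/6-31G(d), 21.0 kcal/mol at PBE0-D3(BJ)/def2-TZVP and 22.8 kcal/mol at ωB97M-V/def2-TZVP. The blind forecast of 20.0 kcal/mol for the barrier in electronic energy above the complex of the two partners at ωB97M-V/def2-TZVP//B3LYP-D3(BJ)/def2-SVP in the gas phase lies 2.8 kcal/mol under the calculated value.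

What is spent on bending the partners, and what is paid back? The electronic distortion energy of partner B at B3LYP-D3(BJ)/def2-SVP in the gas phase, 10.2 kcal/mol, is smaller than that of partner A, 22.2 kcal/mol. Set against this cost stands an electronic interaction energy of -21.9 kcal/mol between the two distorted partners at the transition state at B3LYP-D3(BJ)/def2-SVP in the gas phase. Which pairing of frontier orbitals lies closer? The gap from the HOMO of partner B to the LUMO of partner A at B3LYP-D3(BJ)/def2-SVP, 6.4 eV, is larger than the gap from the HOMO of partner A to the LUMO of partner B at B3LYP-D3(BJ)/def2-SVP, 5.4 eV.

And the far end of the path? Between its two minima the calculation has a -27.1 kcal/mol reaction energy between the minima at the two ends of the path, in electronic energy at ωB97M-V/def2-TZVP//B3LYP-D3(BJ)/def2-SVP in the gas phase. The product has an N5-C4 distance of 1.46 Å at the product end of the path and an N3-C2 distance of 1.47 Å.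

One question remains: how far along does the saddle point stand? Lengths alone leave that open, and bond orders are needed. Bond orders are Wiberg bond orders in the IAO basis and charges are IAO charges, at B3LYP-D3(BJ)/def2-SVP. The forming bonds carry an N5-C4 bond order of 0.35 at the transition state and an N3-C2 bond order of 0.33. The azide chain has an N5-N7 bond order of 1.40 and an N3-N7 bond order of 2.12, and the alkene has a C4-C2 bond order of 1.52. N5-C4 has covered 36% of the way to its product bond order, and N3-C2 has covered 33% of the way to its product bond order. At the transition state, N5-C4 and N3-C2 are about equally far along. On average the two forming bonds stand at 35% of their change in bond order at the transition state. The blind forecast that the transition state would be central does not hold: the transition state is early.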